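`COC(=O)[C@@:6]12C[C@@H](C(F)(F)F)[C@@H:7]([CH:9]=[CH:4]1)[O:2][C:5]2=O`

Which bonds have to be made and broken, among C6-C5, C7-O2 and their neighbours, in `COC(=O)[C@@:6]12C[C@@H](C(F)(F)F)[C@@H:7]([CH:9]=[CH:4]1)[O:2][C:5]2=O>>COC(=O)[C:6]1=[CH:4][CH:9]=[CH:7][C@H](C(F)(F)F)C1.O=[C:5]=[O:2]`? As drawn, from left to right, this step is a retro-Diels-Alder loss of carbon dioxide from the bicyclic adduct of a 2-pyrone and an alkene.

Which bonds are gone on the product side? C6-C5 and C7-O2 break. The former ties the carbonyl carbon C5 to C6, and the latter ties the ring oxygen O2 to C7.

Which bonds are new? No two atoms that stand apart in the reactant become bonded, and the new bonds are second bonds between atoms already joined. C6-C4 rises to a double bond. C9-C7 rises to a double bond. O2-C5 rises to a double bond. C4-C9, the double bond of the reactant, drops to a single bond.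

What is the reactant? `COC(=O)[C@@:6]12[CH:4]=[CH:9][C@@H:7]([O:2][C:5]1=O)[C@H](C(F)(F)F)C2` is a bicyclic lactone with C6 and C7 as its bridgeheads. One bridge is C4 and C9, another is C5 and O2, and the remaining bridge is two unlabelled carbons. Every ring of this bicycle has six atoms.

What sits at the reacting atoms? C6 carries the methyl ester group, C5 a carbonyl oxygen, and C4, C7 and C9 one hydrogen each. The unlabelled carbon bonded to C7 carries the trifluoromethyl group, and the methylene group joins that carbon to C6.

What stands on the product side? `COC(=O)[C:6]1=[CH:4][CH:9]=[CH:7][C@H](C(F)(F)F)C1` is a cyclohexadiene with the methyl ester group on C6, and its ring holds C6, C4, C9, C7 and the two unlabelled carbons. Beside it stands `O=[C:5]=[O:2]`, carbon dioxide, built from C5, O2 and the carbonyl oxygen.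

Both levels are run on one set of geometries, from B3LYP-D3(BJ)/def2-SVP; the energies are electronic, in the gas phase; reaction energies are differences between the separate, relaxed molecules of the two sides. For this step the calculation gives a reaction energy of -16.9 kcal/mol at B3LYP/def2-SVP and of -9.8 kcal/mol at B3LYP-D3(BJ)/def2-SVP, a shift of +7.1 kcal/mol. In this class, with 384 steps counted, the shift has its median at +6.2 kcal/mol; +5.5 kcal/mol to +7.2 kcal/mol holds eight of ten; this step is among those counted and lies inside that span. For a further step in this class, the class's rule gives that step's reaction energy at B3LYP-D3(BJ)/def2-SVP as the one at B3LYP/def2-SVP plus 6.2 kcal/mol, give or take 1.0 kcal/mol, as far as that span reaches from the median; the margin is on the shift between the two levels alone, not on how accurate either level is. For this step the rule yields -16.9 kcal/mol plus 6.2 kcal/mol, that is -10.7 kcal/mol; the calculation at B3LYP-D3(BJ)/def2-SVP has -9.8 kcal/mol, 0.9 kcal/mol away, inside the margin.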